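In `C/[N+:3]([CH2-:8])=[CH:9]\[C:2](C)=O` an acetyl group sits on C9, a methyl group sits on N3, and C8 is a bare methylene end. In `C[C:4]#[C:7]CC#N` a methyl group sits on C4 and a cyanomethyl group sits on C7. In `C[C:4]#[C:7]C(F)F` the methyl group on C4 stays, and C7 carries a difluoromethyl group. The first partner is the same in both reactions.

The cyanomethyl reaction as drawn is `C/[N+:3]([CH2-:8])=[CH:9]\[C:2](C)=O.C[C:4]#[C:7]CC#N>>C[N:3]1[CH2:8][C:7](CC#N)=[C:4](C)[C@@H:9]1[C:2](C)=O`. Two bonds form, C9-C4 and C8-C7, the N3-C9 double bond becomes a single bond, and C4-C7, a triple bond in the alkyne, is a double bond in the product. The difluoromethyl reaction makes the same bonds and gives `CC(=O)[C@@H:9]1[C:4](C)=[C:7](C(F)F)[CH2:8][N:3]1C`. The varied group stands on C7, an atom that gains a bond.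

Which member should have the lower barrier? The forecaster pictured the partner with the acetyl group as the electron-rich one. It reasoned that the group on C7 would count by how strongly it pulled electron density out of the triple bond. The forecaster reasoned that the cyano group would reach the triple bond only through a saturated carbon. The forecaster expected the two fluorine atoms to pull harder from the carbon attached to C7 and to lower the empty orbital of the alkyne. It reasoned that C8 would then attack C7 more readily. The forecaster expected the difluoromethyl member to have the lower barrier and put a size on the gap.

The setting, unless another is named: electronic energy, ωB97M-V/def2-TZVP//B3LYP-D3(BJ)/def2-SVP, the gas phase, with a barrier measured from the complex of the two partners. Taking the order of the two members, the blind forecast that the difluoromethyl member would have the lower barrier holds: the barrier in electronic energy above the complex of the two partners at ωB97M-V/def2-TZVP//B3LYP-D3(BJ)/def2-SVP in the gas phase for the cyanomethyl member, 13.2 kcal/mol, is higher than that for the difluoromethyl member, 9.4 kcal/mol. For the size of the gap, the blind forecast of 1.5 kcal/mol for the gap by which the difluoromethyl member would lie below the other, both barriers taken in electronic energy above the complex of the two partners at ωB97M-V/def2-TZVP//B3LYP-D3(BJ)/def2-SVP in the gas phase, came out 2.3 kcal/mol too small. In the calculation, the barrier in electronic energy above the complex of the two partners at ωB97M-V/def2-TZVP//B3LYP-D3(BJ)/def2-SVP in the gas phase of the difluoromethyl member lies 3.8 kcal/mol below that of the cyanomethyl member.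

What happens at the bond on the varied atom? The transition state of the cyanomethyl member has C8-C7 at 2.27 Å at the transition state of the cyanomethyl member. The difluoromethyl member has C8-C7 at 2.30 Å at the transition state of the difluoromethyl member.

How does the second new bond stand beside it in each member? C9-C4 at the transition state of the cyanomethyl member, 2.53 Å, is longer than C8-C7, 2.27 Å. C8-C7 at the transition state of the difluoromethyl member, 2.30 Å, is shorter than C9-C4, 2.54 Å.

How far has each member come along its path? The bond orders are of Wiberg's kind, in the IAO basis, at B3LYP-D3(BJ)/def2-SVP. Across the pair, the two members are about the same in the C9-C4 distance, the mean share of their change in bond order that the two forming bonds have made and the synchronicity, all at the transition state. As for the position on the path, the transition state is early in both members.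

Where does the step end? At the product end of the path, the reaction energy in electronic energy between the minima at the two ends of the path at ωB97M-V/def2-TZVP//B3LYP-D3(BJ)/def2-SVP in the gas phase for the difluoromethyl member, -63.7 kcal/mol, is lower than that for the cyanomethyl member, -62.2 kcal/mol.

What do the barriers look like with the energies of the geometry optimisation? The cyanomethyl member has a barrier for the cyanomethyl member of 12.3 kcal/mol in electronic energy above the complex of the two partners at B3LYP-D3(BJ)/def2-SVP in the gas phase. The difluoromethyl member has a barrier for the difluoromethyl member of 9.0 kcal/mol in electronic energy above the complex of the two partners at B3LYP-D3(BJ)/def2-SVP in the gas phase.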